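In `N#C[C:3]1=[CH:1]C[CH:6]=[CH:5]1.C[CH:8]=[O:2]>>C[C@H:8]1[C@@H:1]2C[C@@H:6]([CH:5]=[C:3]2C#N)[O:2]1`, which bonds have to be made and broken, and what is the barrier of the step?

The step drawn here, read from left to right, is a hetero-Diels-Alder reaction of a diene with a heterodienophile.

C1-C8 and C6-O2 are the two bonds that form, and no bond breaks outright. C1-C3 and C5-C6 each drop to a single bond, C3-C5 rises to a double bond, and C8-O2 drops to a single bond. The diene `N#C[C:3]1=[CH:1]C[CH:6]=[CH:5]1` is a five-membered carbon ring with C1 and C6 as the ends of the diene and C3 and C5 as its inner carbons. C1 and C6 each carry one hydrogen and are linked through the ring methylene group, C3 bears the cyano group, and C5 bears one hydrogen. The heterodienophile `C[CH:8]=[O:2]` is acetaldehyde: C8 bears the methyl group and one hydrogen, and O2 is the carbonyl oxygen. At the saddle point the reacting atoms form a ring of six atoms, and the shape is endo, with methyl as the reference group. In the product `C[C@@H:8]1[O:2][C@@H:6]2[CH:5]=[C:3](C#N)[C@H:1]1C2`, C8 and O2 form a two-atom bridge across C1 and C6, each of which now bears a hydrogen, the ring methylene group and that bridge, and the cyano group stands on C3 of the remaining double bond.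

Both barriers count from the separated molecules, at B3LYP-D3(BJ)/def2-SVP in the gas phase, with geometries and harmonic frequencies of that level; in this class two molecules meet at the saddle point. Vibrations keep half a quantum each even at absolute zero: the zero-point energy; its change on the way to the saddle point goes into the barrier. The electronic barrier of this step, 18.2 kcal/mol, becomes 20.8 kcal/mol with zero-point energy: the correction amounts to +2.6 kcal/mol. In the 630 steps counted for this class the median correction is +2.0 kcal/mol, four in five from +1.4 kcal/mol to +2.5 kcal/mol; this step's correction lies over that range. On a further step of the class add 2.0 kcal/mol to the electronic barrier and keep a margin of 0.6 kcal/mol: that held in at least four of five counted steps. Here: 18.2 kcal/mol plus 2.0 kcal/mol makes 20.2 kcal/mol, against 20.8 kcal/mol computed: 0.6 kcal/mol apart, inside the margin; the margin is the longer of that range's two sides from the median, so a step beyond the end nearer the median can still lie inside it.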